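`C[C-:6]([CH:3]=[CH2:8])[N+:1]#[C:2]c1c(F)c(F)c(F)c(F)c1F`

The one place that varies in this series is the group on C2, and six groups are tried there: pentafluorophenyl, 3-methoxyphenyl, 2-methoxyphenyl, 4-methoxyphenyl, 4-acetylphenyl and 4-(methoxycarbonyl)phenyl. The rest of the molecule stays the same, and the atom labels are the same in all six. Take the pentafluorophenyl member as drawn: `C[C-:6]([CH:3]=[CH2:8])[N+:1]#[C:2]c1c(F)c(F)c(F)c(F)c1F>>C[C:6]1=[CH:3][CH2:8][C:2](c2c(F)c(F)c(F)c(F)c2F)=[N:1]1`.

Read along the chain of the reactant. C2 carries the group and a triple bond to N1, and N1 bears a formal plus charge. N1 is bonded to C6, which bears a formal minus charge, a methyl group and a vinyl group made up of C3 and C8. C8 is the open end of that vinyl group, and it has to reach back to C2. One new bond forms, C2-C8, and no bond breaks. In the same step, N1-C2 drops to a double bond, C3-C8 drops to a single bond and C6-C3 rises to a double bond. The product `CC1=CCC(c2c(F)c(F)c(F)c(F)c2F)=N1` holds a five-membered ring, and its drawing carries no formal charges.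

Now to what differs. C2 is the carbon that takes up the new bond, and the phenyl ring of each group is bonded straight to it. The varied atoms therefore sit on that phenyl ring, one step away from the reacting chain and not on the chain itself.

The three methoxyphenyl members differ only in the place of one methoxy group. In `[CH2:8]=[CH:3][C-:6](C)[N+:1]#[C:2]c1ccccc1OC` it stands on the ring carbon next to the one bonded to C2, in `[CH2:8]=[CH:3][C-:6](C)[N+:1]#[C:2]c1cccc(OC)c1` it stands one carbon along, and in `[CH2:8]=[CH:3][C-:6](C)[N+:1]#[C:2]c1ccc(OC)cc1` it stands opposite the carbon bonded to C2. The 4-acetylphenyl member `[CH2:8]=[CH:3][C-:6](C)[N+:1]#[C:2]c1ccc(C(C)=O)cc1` and the 4-(methoxycarbonyl)phenyl member `[CH2:8]=[CH:3][C-:6](C)[N+:1]#[C:2]c1ccc(C(=O)OC)cc1` both carry a carbonyl group at that same opposite place, a ketone in one and an ester in the other. The pentafluorophenyl member `[CH2:8]=[CH:3][C-:6](C)[N+:1]#[C:2]c1c(F)c(F)c(F)c(F)c1F` has no hydrogen on its phenyl ring, with fluorine on all five free ring carbons. Only the 2-methoxyphenyl member and the pentafluorophenyl member have a group on a ring carbon next to the one bonded to C2.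

Three things are open. How high is the climb from the open chain to the transition state? Does the group on C2 change that climb, and by how much? And which other quantity changes from member to member along with it?

Unless something else is named, barriers are counted from the reactant at its lowest located minimum and given in electronic energy, in the gas phase, at ωB97M-V/def2-TZVP//B3LYP-D3(BJ)/def2-SVP.

For the six groups on C2, in rising order of the barrier in electronic energy above the reactant at its lowest located minimum at ωB97M-V/def2-TZVP//B3LYP-D3(BJ)/def2-SVP in the gas phase: the 4-methoxyphenyl member, 8.8 kcal/mol, and the 4-(methoxycarbonyl)phenyl member, 9.1 kcal/mol, and the 4-acetylphenyl member, 9.1 kcal/mol, and the 3-methoxyphenyl member, 9.3 kcal/mol, and the pentafluorophenyl member, 9.7 kcal/mol, about the same; the 2-methoxyphenyl member, 10.9 kcal/mol. The spread across the series comes out as a range of 2.1 kcal/mol between the lowest and the highest value of the barrier in electronic energy above the reactant at its lowest located minimum at ωB97M-V/def2-TZVP//B3LYP-D3(BJ)/def2-SVP in the gas phase in the series.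

Start with the whole change, from open chain to closed ring. Does the reaction energy change from member to member along with the barrier?

On the computed path from chain to ring, in rising order of the reaction energy in electronic energy between the reactant and the product, each at its lowest located minimum at ωB97M-V/def2-TZVP//B3LYP-D3(BJ)/def2-SVP in the gas phase: the 3-methoxyphenyl member, -53.3 kcal/mol, and the 4-acetylphenyl member, -53.2 kcal/mol, and the 4-(methoxycarbonyl)phenyl member, -53.1 kcal/mol, about the same; the 4-methoxyphenyl member, -51.8 kcal/mol, and the 2-methoxyphenyl member, -51.4 kcal/mol, about the same; the pentafluorophenyl member, -50.0 kcal/mol.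

Two quantities remain to look at: the distance across the new bond and the charge on the carbon that bears the group. By bond order is meant the Wiberg bond order in the IAO basis, by charge the IAO charge, at B3LYP-D3(BJ)/def2-SVP.

The new bond is where the two ends of the chain meet, and the varied group stands on one of its two carbons. How far apart are C2 and C8 at the transition state, and does that distance differ from group to group?

The optimised structures of the three methoxyphenyl members have C2-C8 at 2.45 Å at the transition state of the 3-methoxyphenyl member, C2-C8 at 2.44 Å at the transition state of the 2-methoxyphenyl member and C2-C8 at 2.45 Å at the transition state of the 4-methoxyphenyl member. The other three members have C2-C8 at 2.43 Å at the transition state of the pentafluorophenyl member, C2-C8 at 2.46 Å at the transition state of the 4-acetylphenyl member and C2-C8 at 2.45 Å at the transition state of the 4-(methoxycarbonyl)phenyl member. The transition state is early in all six members.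

The final quantity belongs to the starting chain, read while the ring is still open. C2 carries the group in all six members and takes up the bond to C8. What charge sits on it at the start of the path, member by member?

Among the three methoxyphenyl members, the calculation has C2 with a charge of -0.07 e at the reactant end of the path for the 3-methoxyphenyl member, C2 with a charge of -0.06 e at the reactant end of the path for the 2-methoxyphenyl member and C2 with a charge of -0.07 e at the reactant end of the path for the 4-methoxyphenyl member. The remaining three computed reactants show C2 with a charge of -0.06 e at the reactant end of the path for the pentafluorophenyl member, C2 with a charge of -0.03 e at the reactant end of the path for the 4-acetylphenyl member and C2 with a charge of -0.04 e at the reactant end of the path for the 4-(methoxycarbonyl)phenyl member.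

Across the series the barrier in electronic energy above the reactant at its lowest located minimum at ωB97M-V/def2-TZVP//B3LYP-D3(BJ)/def2-SVP in the gas phase shows no usable straight-line relation with the charge on C2 at the reactant end of the path.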